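`COC(=O)[c:2]1oc(=O)[cH:6][cH:3][cH:9]1.C[C:5]#[CH:7]`

The methyl ester group sits on C2 of the ring, and a methyl group sits on C5 of the alkyne: `COC(=O)[c:2]1oc(=O)[cH:6][cH:3][cH:9]1.C[C:5]#[CH:7]>>COC(=O)[C@:2]12OC(=O)[C@H:6]([CH:3]=[CH:9]1)[C:5](C)=[CH:7]2`.

As drawn, from left to right, this step is a Diels-Alder reaction of a 2-pyrone with an alkyne.

What surrounds the ring atoms that react? The pyrone is a six-membered ring of five carbons and one oxygen. C2 is bonded to the ring oxygen, to C9 and to the carbon of the ester group, and it carries no hydrogen. C6 is bonded to C3, to the lactone carbonyl carbon and to one hydrogen. C2 and C6 are the two ends of the carbon chain C2, C9, C3, C6; the ring oxygen and the carbonyl carbon link those ends on the other side of the ring.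

What does the alkyne bring? Propyne has a triple bond between C5 and C7. C5 bears the methyl group, and C7 bears a hydrogen.

Which ends meet? The new bond C6-C5 forms between the ring carbon beside the carbonyl and the methyl-bearing alkyne carbon. The new bond C2-C7 forms between the ester-bearing ring carbon and the alkyne carbon that bears hydrogen.

What happens to the bonds between them? Drawn with alternating bonds, the ring has double bonds at C9-C2 and C6-C3 and a single bond at C3-C9. C9-C2 drops to a single bond, C6-C3 drops to a single bond, and C3-C9 rises to a double bond. The triple bond C5-C7 becomes a double bond.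

What is new in the product? `COC(=O)[C@@:2]12[CH:9]=[CH:3][C@@H:6](C(=O)O1)[C:5](C)=[CH:7]2` is bicyclic, with C2 and C6 as bridgeheads joined by three bridges: the lactone unit, C3 and C9, and C5 and C7. C2 now bears the ester group, the ring oxygen, C9 and C7; C6 bears its hydrogen, the carbonyl carbon, C3 and C5.

Gas phase, electronic energies, barriers from the separated molecules; the geometries come from B3LYP-D3(BJ)/def2-SVP. The barrier of this step: 19.6 kcal/mol at B3LYP-D3(BJ)/def2-SVP; 22.6 kcal/mol at B3LYP-D3(BJ)/def2-TZVP; the move, +3.0 kcal/mol. The 163 steps of its class computed alike show +3.7 kcal/mol in the median for that change, eight of ten between +2.9 kcal/mol and +4.6 kcal/mol: this step lies inside that span. The barrier at B3LYP-D3(BJ)/def2-SVP with the class's median added came within 0.9 kcal/mol of the barrier at B3LYP-D3(BJ)/def2-TZVP in eight of ten or more of these steps: allow for as much on a next step of the class. On this step itself 19.6 kcal/mol with the median added gives 23.3 kcal/mol, 0.7 kcal/mol from the 22.6 kcal/mol at B3LYP-D3(BJ)/def2-TZVP: within that allowance; without the median added the miss is 3.0 kcal/mol; this step is itself among the 163 steps counted.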